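One group separates these two reactions. The diene `CC[C:4]1=[CH:8][CH:5]=[CH:6]C1` carries an ethyl group on C4, and the diene `ClC1=CC=CC1` carries a chloro group at that position, while the partner, the aldehyde `O=CCc1ncco1`, is the same in both. With the reacting atoms labelled, the ethyl member is drawn as `CC[C:4]1=[CH:8][CH:5]=[CH:6]C1.c1coc(C[CH:3]=[O:7])n1>>CC[C@@:4]12C[C@@H:6]([CH:5]=[CH:8]1)[C@@H:3](Cc1ncco1)[O:7]2`. A methylene closes the five-membered ring between C4 and C6. Two bonds form: C6-C3 and C4-O7. In the drawn product, C3-O7 has dropped to a single bond, C8-C4 and C6-C5 have dropped to single bonds, and C5-C8 has risen to a double bond. The varied group therefore sits directly on an atom that gains a bond, and it stays attached there: in the product, C4 has four neighbours, namely the group, O7, C8 and the methylene. The oxazole ring on the far side of C3 is common to both members.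

Three questions are open. What does the exchange on C4 do to the barrier? What happens at the transition state to the new bond on that carbon and to its partner at the other end of the diene? Where does the step end?

The barrier comes first, and unless something else is named, barriers are counted from the separated molecules and given in electronic energy, in the gas phase, at ωB97M-V/def2-TZVP//B3LYP-D3(BJ)/def2-SVP. For the exchange of ethyl for chloro, from the ethyl member to the chloro member the barrier in electronic energy above the separated molecules at ωB97M-V/def2-TZVP//B3LYP-D3(BJ)/def2-SVP in the gas phase goes up by 2.6 kcal/mol, from 13.6 kcal/mol to 16.2 kcal/mol.

Both transition states are endo, with the reacting atoms C4, C8, C5, C6, C3 and O7 in a ring of six. The group stands on C4. The bond to ask about next is C4-O7, and then C6-C3. How long is each, and how far has each come? Here the bond orders are of Wiberg's kind, in the IAO basis, at B3LYP-D3(BJ)/def2-SVP. In the calculation, the two members are about the same in the C6-C3 distance, the C4-O7 distance, the share of its change in bond order that C6-C3 has made and the share of its change in bond order that C4-O7 has made, all at the transition state.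

Which of the two new bonds has come further within each member? At the transition state of the ethyl member, C6-C3 is further along than C4-O7, and C6-C3 is further along than C4-O7 at the transition state of the chloro member. As for the position of the saddle point along the path, the transition state is central in both members.

Now the end of the step. The ethyl path closes with a reaction energy for the ethyl member of -16.7 kcal/mol in electronic energy between the separate, relaxed molecules of the two sides at ωB97M-V/def2-TZVP//B3LYP-D3(BJ)/def2-SVP in the gas phase. The chloro path closes with a reaction energy for the chloro member of -15.7 kcal/mol in electronic energy between the separate, relaxed molecules of the two sides at ωB97M-V/def2-TZVP//B3LYP-D3(BJ)/def2-SVP in the gas phase.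

A closing look at the barriers uses the method that gave the geometries, and there the barrier in electronic energy above the separated molecules at B3LYP-D3(BJ)/def2-SVP in the gas phase for the chloro member, 12.5 kcal/mol, is higher than that for the ethyl member, 9.9 kcal/mol.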